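`COC(=O)[C:6](C)=[N+:1]=[N-:5].c1coc([C:4]#[N:7])n1>>COC(=O)[C@:6]1(C)[N:1]=[N:5][N:7]=[C:4]1c1ncco1`

`CC(=O)[C:6](C)=[N+:1]=[N-:5].c1coc([C:4]#[N:7])n1>>CC(=O)[C@:6]1(C)[N:1]=[N:5][N:7]=[C:4]1c1ncco1`

As drawn, from left to right, either reaction is a 1,3-dipolar cycloaddition of a diazo compound to a cyano group.

Both the methoxycarbonyl member and the acetyl member use the same cyano compound: an oxazole ring of five atoms, whose carbon between the ring oxygen and the ring nitrogen carries the cyano group, with C4 joined to N7 by a triple bond. Both also use a diazo compound built on the same plan: C6 carries a methyl group and is joined to N1, which bears a formal positive charge, and N1 is joined to the terminal N5, which bears a formal negative charge. Two bonds form in each reaction: C6-C4, from the diazo carbon to the cyano carbon, and N5-N7, from the terminal nitrogen to the cyano nitrogen. C6-N1 drops to a single bond, C4-N7 is drawn double in the product, and no bond breaks as drawn. The one group that is changed stands on C6, an atom of the new bond C6-C4. In the methoxycarbonyl member its carbonyl carbon carries a methoxy group, and in the acetyl member that carbon carries a methyl group. Each product is a neutral five-membered ring of three nitrogens and two carbons, running C6, N1, N5, N7, C4. In it, C6 carries the methyl group and the changed group, and C4 carries the oxazole ring.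

A barrier means, for both members, the height above the separated molecules; gaps of 1.0 kcal/mol or less are left uncalled; the geometries come from the gas phase for both media; the numbers compared are electronic energies at B3LYP-D3(BJ)/def2-SVP. For the methoxycarbonyl member the barrier in the gas phase is 15.9 kcal/mol, for the acetyl member it is 16.5 kcal/mol: the two lie 0.6 kcal/mol apart, too close to call. The methoxycarbonyl member's barrier stands at 15.9 kcal/mol and the acetyl member's at 17.5 kcal/mol in a conductor-like polarizable continuum model of acetonitrile; the gap is 1.6 kcal/mol, and the lower barrier is the methoxycarbonyl member's. From the gas phase to the conductor-like model of acetonitrile the methoxycarbonyl member's barrier moves by 0.0 kcal/mol and the acetyl member's by +1.0 kcal/mol; the gap between the two, counted as the acetyl member's barrier less the methoxycarbonyl member's, changes from +0.6 kcal/mol to +1.6 kcal/mol, by 1.0 kcal/mol. Over 32 counted pairs, made of 31 reactions of this class, a gap moves by 1.0 kcal/mol in the median where a barrier moves by 0.9 kcal/mol (sizes alone), and by 2.3 kcal/mol or less in eight pairs of ten; among the 23 pairs with a called gap in the gas phase the order is the same in the conductor-like model of acetonitrile for 20, the other way round for none and too close to call for 3; the count takes in this pair too. Where a further pair of the class comes in, take the gap in the gas phase as the estimate of the gap in the conductor-like model of acetonitrile, usually to within 2.3 kcal/mol; a barrier by itself moves by 0.9 kcal/mol in the median, no further than a gap (1.0 kcal/mol); the 2.3 kcal/mol comes from the spread of the gaps' moves and says nothing of the error of the continuum model. This pair's gap moves by 1.0 kcal/mol, within the allowance of 2.3 kcal/mol; the order of the two is too close to call in the gas phase and called in the conductor-like model of acetonitrile, with the methoxycarbonyl member the lower.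

How often such an estimate holds was counted on some computed cases of the class; for further cases it may hold less often.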